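`C1CC1[N+:4](=[CH2:8])[O-:9].C[C:2](C)=[CH:1][N+](=O)[O-]`

One position varies here: the group on C1. Four groups are tried on it: nitro, trifluoroacetyl, trifluoromethyl and difluoromethyl. Everything else stays the same, and I start with what the four share.

I take the nitro member as drawn: `C1CC1[N+:4](=[CH2:8])[O-:9].C[C:2](C)=[CH:1][N+](=O)[O-]>>C[C:2]1(C)[CH2:8][N:4](C2CC2)[O:9][C@H:1]1[N+](=O)[O-]`. Two molecules come in. One of them is common to all four members: `C1CC1[N+:4](=[CH2:8])[O-:9]`. N4 is its middle atom and carries a positive formal charge. O9 carries a negative formal charge. C8 is a methylene end, double-bonded to N4. N4 also bears a three-membered carbon ring. The other molecule is an alkene: `C[C:2](C)=[CH:1][N+](=O)[O-]`. C2 carries two methyl groups. C1 carries one hydrogen and the group that varies.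

Now I find the new bonds. C8 goes to C2, and C8-C2 forms. O9 goes to C1, and O9-C1 forms. That makes two new bonds. C8-N4 drops to a single bond. C2-C1 drops to a single bond. The reacting atoms C8, N4, O9, C1 and C2 form a ring of five atoms at the transition state, in all four members. The product is `C[C:2]1(C)[CH2:8][N:4](C2CC2)[O:9][C@H:1]1[N+](=O)[O-]`. It contains a five-membered ring with nitrogen and oxygen side by side. C2 ends up with four carbon neighbours: two methyl groups, C8 and C1. C1 ends up with O9, C2, the varied group and one hydrogen.

Next, the differences. They all sit on C1, the carbon that takes up O9. The alkene of the trifluoroacetyl member is `C[C:2](C)=[CH:1]C(=O)C(F)(F)F`. That of the trifluoromethyl member is `C[C:2](C)=[CH:1]C(F)(F)F`. That of the difluoromethyl member is `C[C:2](C)=[CH:1]C(F)F`. I sort them by the atom attached to C1. In the nitro member it is a nitrogen with a positive formal charge. In the trifluoroacetyl member it is a carbonyl carbon, and a trifluoromethyl group stands beyond it. The nitro and trifluoroacetyl members make the first pair: each has an oxygen double-bonded to the attached atom. In the other two members the attached atom is a carbon with single bonds only. It bears three fluorines in the trifluoromethyl member, and two fluorines and a hydrogen in the difluoromethyl member. These two make the second pair.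

Three questions are open. How high is the climb for each member? What is the reaction energy of each? Does the split into two pairs show up in any computed number?

I fix one thing before any energy: the setting, unless another is named: electronic energy, ωB97M-V/def2-TZVP//B3LYP-D3(BJ)/def2-SVP, the gas phase, with a barrier measured from the separated molecules.

I start with the first pair. As computed, the barrier in electronic energy above the separated molecules at ωB97M-V/def2-TZVP//B3LYP-D3(BJ)/def2-SVP in the gas phase for the nitro member, 13.3 kcal/mol, is higher than that for the trifluoroacetyl member, 11.7 kcal/mol. The second pair comes next. In the calculation, the barrier in electronic energy above the separated molecules at ωB97M-V/def2-TZVP//B3LYP-D3(BJ)/def2-SVP in the gas phase for the trifluoromethyl member, 15.0 kcal/mol, and that for the difluoromethyl member, 14.2 kcal/mol, are about the same. Across all four, the calculation spans a range of 3.3 kcal/mol between the lowest and the highest value of the barrier in electronic energy above the separated molecules at ωB97M-V/def2-TZVP//B3LYP-D3(BJ)/def2-SVP in the gas phase in the series.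

Which other quantity changes from member to member along with the barrier? I take one at a time. Reaction energy comes up now. In rising order of the reaction energy in electronic energy between the separate, relaxed molecules of the two sides at ωB97M-V/def2-TZVP//B3LYP-D3(BJ)/def2-SVP in the gas phase: the nitro member, -38.7 kcal/mol; the difluoromethyl member, -35.2 kcal/mol; the trifluoromethyl member, -33.1 kcal/mol; the trifluoroacetyl member, -28.8 kcal/mol.

I move on to the transition state itself. The bond orders are of Wiberg's kind, in the IAO basis, at B3LYP-D3(BJ)/def2-SVP. With that measure in hand, how far have the two new bonds come between them? For the first pair, on average the two forming bonds stand at 38% of their change in bond order at the transition state of the trifluoroacetyl member, and on average the two forming bonds stand at 38% of their change in bond order at the transition state of the nitro member. For the second pair, on average the two forming bonds stand at 42% of their change in bond order at the transition state of the trifluoromethyl member, and on average the two forming bonds stand at 42% of their change in bond order at the transition state of the difluoromethyl member.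

Where does each transition state stand on its path? The transition state of the trifluoroacetyl member is early, and the transition state of the nitro member is early. Likewise, the transition state of the trifluoromethyl member is central, and the transition state of the difluoromethyl member is central.

An average hides the two bonds, so I split it. Which of the two new bonds has come further in the first pair? At the transition state of the nitro member, C8-C2 is further along than O9-C1, and C8-C2 is further along than O9-C1 at the transition state of the trifluoroacetyl member. The share of the carbon-carbon bond comes next. C8-C2 stands at 53% of its change in bond order at the transition state of the nitro member, and C8-C2 stands at 54% of its change in bond order at the transition state of the trifluoroacetyl member. In the second pair, C8-C2 stands at 49% of its change in bond order at the transition state of the trifluoromethyl member, and C8-C2 stands at 48% of its change in bond order at the transition state of the difluoromethyl member.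

How evenly do the two new bonds change in each member? In rising order of the synchronicity at the transition state: the trifluoroacetyl member, 0.56; the nitro member, 0.62; the trifluoromethyl member, 0.85, and the difluoromethyl member, 0.87, about the same.

That leaves the other new bond, O9-C1, on the carbon that bears the varied group. In rising order of the share of its change in bond order that O9-C1 has made at the transition state: the trifluoroacetyl member, 21%, and the nitro member, 24%, about the same; the trifluoromethyl member, 36%, and the difluoromethyl member, 37%, about the same.

Does this share go along with the barrier in these four members?

Among the four members, in every pair that differs in both, the lower barrier in electronic energy above the separated molecules at ωB97M-V/def2-TZVP//B3LYP-D3(BJ)/def2-SVP in the gas phase goes with the smaller share of its change in bond order that O9-C1 has made at the transition state; in one further pair the barrier differs though that share does not.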